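In `C/[CH:9]=[N+:2](/C)[O-:3].C[C:1]([N+](=O)[O-])=[CH2:7]>>C[C@@H:9]1[N:2](C)[O:3][CH2:7][C@@:1]1(C)[N+](=O)[O-]` the bonds to make are C9-C1 and O3-C7. As drawn, from left to right, this step is a 1,3-dipolar cycloaddition of a nitrone to an alkene. The nitrone on the left offers a three-atom unit: C9, N2 and O3. C9 carries one methyl group and one hydrogen and is double-bonded to N2. N2 carries the second methyl group and a formal plus charge, and O3 is the terminal oxygen with the formal minus charge. In the alkene, C7 is a plain methylene end, and C1, at the other end of the double bond, carries a methyl group and a nitro group. Now the pairing of the ends: the carbon end of the nitrone, C9, joins C1, the alkene carbon with both substituents, and the oxygen end, O3, joins the methylene end C7. C9-N2 drops to a single bond, and C1-C7 drops to a single bond. N2-O3 is drawn single on both sides. Both molecules end up whole in one product, with nothing split off. At the saddle point the reacting atoms form a ring of five atoms, and the transition state is endo. What is new in the product is a five-membered ring holding N2, O3, C7, C1 and C9. N2 is neutral as drawn and O3 has lost its formal charge, while the nitro group on C1 keeps its own. C1 now bears no hydrogen, and C9 and C1 are both drawn as defined stereocentres. Both barriers are electronic energies in the gas phase, counted from the separated molecules, on geometries from B3LYP-D3(BJ)/def2-SVP. This step's barrier is 12.7 kcal/mol at B3LYP/def2-SVP and 3.8 kcal/mol at B3LYP-D3(BJ)/def2-SVP: it moves by -8.9 kcal/mol. The class's own record, 299 steps computed alike: a median move of -8.6 kcal/mol, eight of ten from -10.1 kcal/mol to -7.3 kcal/mol: this step lies inside that span. Add the class's median to a barrier at B3LYP/def2-SVP: in eight of ten or more of these steps the sum lay within 1.5 kcal/mol of the barrier at B3LYP-D3(BJ)/def2-SVP; on a next step of the class allow for as much. For this step too the sum came within the allowance: 4.1 kcal/mol, 0.3 kcal/mol from its barrier at B3LYP-D3(BJ)/def2-SVP.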